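`CO[CH2:3][C@@H:9](C=O)[O:8][C:6](SC)=[S:4]>>CO/[CH:3]=[CH:9]\C=O.CS[C:6](=[O:8])[SH:4]`

`CC[CH2:3][C@@H:9](C=O)[O:8][C:6](SC)=[S:4]>>CC/[CH:3]=[CH:9]\C=O.CS[C:6](=[O:8])[SH:4]`

One class holds both reactions shown: taken from left to right as drawn, either one is a Chugaev elimination.

Both reactions share one framework. On the left-hand side of each stands a single molecule: a chain in which C9 carries an aldehyde group and, through O8, a xanthate group, whose carbon C6 holds a methylsulfanyl group and the thione sulfur S4; C3 is bonded to C9 and carries H3. On the right-hand side of each stand two molecules: an unsaturated aldehyde containing C3 and C9, and a dithiocarbonate in which C6 carries O8, S4 and the methylsulfanyl group, with the former H3 on S4. The right-hand side has the new bond H3-S4. The bonds H3-C3 and C9-O8 are lost. C3-C9 rises to a double bond, O8-C6 rises to a double bond, and C6-S4 drops to a single bond. The one group that is changed is the substituent on C3: a methoxy group in the methoxy member, an ethyl group in the ethyl member. On the left-hand side it sits on C3 itself, an atom whose bonds change. On the right-hand side it sits on C3 of the new double bond, within the unsaturated aldehyde. In the methoxy member the group is bonded to C3 through its oxygen, in the ethyl member through its methylene carbon.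

Only the level changes; the reaction energies stay electronic and in the gas phase; right-hand side less left-hand side, taken between the separate, relaxed molecules of the two sides: that is either member's reaction energy; two reaction energies within 1.0 kcal/mol of each other are too close to call; otherwise the more negative one is named as the lower; the same structures, those optimised at B3LYP-D3(BJ)/def2-SVP, are used at both levels.

For the reaction energy at B3LYP/def2-SVP the calculation returns -2.3 kcal/mol for the methoxy member and 4.3 kcal/mol for the ethyl member: a difference of 6.6 kcal/mol, and the methoxy member lies lower.

Taken at B3LYP-D3(BJ)/def2-SVP, the reaction energy is 3.8 kcal/mol in the methoxy member's case and 10.7 kcal/mol in the ethyl member's: a difference of 6.9 kcal/mol, and the methoxy member lies lower.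

The difference, the ethyl member's reaction energy less the methoxy member's, is what a formal exchange would cost or give: the ethyl member's reaction forwards together with the methoxy member's backwards.

The shifts from B3LYP/def2-SVP to B3LYP-D3(BJ)/def2-SVP are +6.1 kcal/mol (the methoxy member) and +6.4 kcal/mol (the ethyl member); the difference between the two changes by 0.3 kcal/mol, from +6.6 kcal/mol to +6.9 kcal/mol.

The count for this class covers 124 pairs built from 141 reactions: one reaction energy shifts by 7.5 kcal/mol and a pair's difference by 1.0 kcal/mol (median sizes); in eight pairs out of ten the difference changes by 2.0 kcal/mol at most; a lower member can be named at B3LYP/def2-SVP in 94 pairs: at B3LYP-D3(BJ)/def2-SVP the same member is lower in 78, the other in 3, and the call is too close in 13; this pair was itself counted for the class.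

If a pair is a new one of this class, estimate the difference at B3LYP-D3(BJ)/def2-SVP by the one at B3LYP/def2-SVP; eight times out of ten the two lie within 2.0 kcal/mol; of the 94 ranked pairs the ranking survives in 78; single reaction energies are shifted at least twice as much, 7.5 kcal/mol against 1.0 kcal/mol in the median; agreement between the two settings is counted; the accuracy of either level is a separate matter.

Held against that rule, this pair's difference changes by 0.3 kcal/mol, within the rule's 2.0 kcal/mol; and the methoxy member keeps the lower reaction energy from B3LYP/def2-SVP to B3LYP-D3(BJ)/def2-SVP.

How often such an estimate holds was counted on some computed cases of the class; for further cases it may hold less often.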